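How far is the barrier of this ring closure corrected, in which direction, and what margin should I keep on a further step like it?

Let us start from the drawing: `N[c:8]1[n:5]o[c:1](N)[cH:3]1>>N[C:8]1=[CH:3][C:1]2(N)O[N:5]12`. A carbon-nitrogen bond forms, an aromatic carbon-carbon bond becomes a double bond, an aromatic carbon-carbon bond becomes a single bond, an aromatic carbon-nitrogen bond becomes a single bond, an aromatic carbon-oxygen bond becomes a single bond and an aromatic nitrogen-oxygen bond becomes a single bond: this step and the other members of its class, steps that start from one molecule, taken from two public data sets and computed anew, share this pattern of bonds. For the class it counts which bonds change and which of them share an atom, nothing else in the molecule; no member has more than 10 non-hydrogen atoms.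

Now read the groups off the structures. Two amino groups sit on reacting atoms, one on C1 and one on C8. C3, the carbon between them, carries a hydrogen, and N5 carries no group at all. The reactant is a single five-membered ring, drawn aromatic: C1 is joined to the ring oxygen and to C3, C8 to C3 and N5, and N5 to the ring oxygen. C1 and N5 are both neighbours of that oxygen, and these are the two atoms that become bonded: C1-N5 forms. In the same step C8-C3 rises to a double bond, while C1-C3 and C8-N5 each drops to a single bond. What is new in the product is a pair of rings sharing C1-N5: a four-membered ring of C1, C3, C8 and N5, and a three-membered ring of C1, N5 and the oxygen. C1 now bears its amino group, the oxygen, C3 and N5 on four single bonds, and N5 bears three single bonds, to C1, C8 and the oxygen.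

Measured from the minimum at the reactant end of the path, the two barriers share one level, B3LYP-D3(BJ)/def2-SVP in the gas phase, which also gave geometries and harmonic frequencies; in this class one molecule passes through the saddle point. No vibration is ever at rest; what all of them keep at absolute zero is the zero-point energy, and its change enters the barrier. -2.5 kcal/mol: that is the correction of this step, whose barrier is 73.9 kcal/mol in electronic energy and 71.4 kcal/mol with zero-point energy. Among 32 steps of this class the correction runs from -3.6 kcal/mol to -2.5 kcal/mol in four cases of five, with -3.2 kcal/mol as its median; the step told here lies at the upper end of that range. With 3.2 kcal/mol taken off, the electronic barrier met the barrier with zero-point energy within 0.7 kcal/mol in at least four of five counted steps; the same serves for a further step of the class. On this step the rule predicts 70.7 kcal/mol, the calculation finds 71.4 kcal/mol, 0.7 kcal/mol away, inside the margin.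

How often such an estimate holds was counted on some computed cases of the class; for further cases it may hold less often.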